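`O=[C:8]1[CH:9]=[CH:5][C@:2]1(F)c1ccncc1`

C8-C2 breaks: that is the one ring bond that goes, and no bond forms between atoms that were apart in the reactant. C8-C9 rises to a double bond. C5-C2 rises to a double bond. C9-C5 drops to a single bond. The whole step, with labels: `O=[C:8]1[CH:9]=[CH:5][C@:2]1(F)c1ccncc1>>O=[C:8]=[CH:9]/[CH:5]=[C:2](\F)c1ccncc1`.

Now the molecules, so I can find each atom again later. The reactant `O=[C:8]1[CH:9]=[CH:5][C@:2]1(F)c1ccncc1` is a four-membered ring ketone with one double bond inside the ring. Going round the ring: C8 holds the carbonyl oxygen, C9 and C5 each hold one hydrogen and are the two alkene carbons, and C2 closes the loop back to C8. C2 has no hydrogen. It carries two groups, a fluorine and a pyridine ring, and the pyridine ring is joined through its carbon para to the ring nitrogen. C2 is the one stereocentre of the reactant.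

The product `O=[C:8]=[CH:9]/[CH:5]=[C:2](\F)c1ccncc1` is an open chain of four carbons, in the order C8, C9, C5, C2. The oxygen stays on C8, which now ends the chain as the central carbon of a ketene unit. C9 and C5 each keep their hydrogen. C2 stands at the other end of the chain and keeps both the fluorine and the pyridine ring, so the two groups now sit on a doubly bonded carbon and the stereocentre is gone. As drawn, the fluorine stands on the same side of the double bond between C5 and C2 as C9, and the pyridine ring on the same side as the hydrogen on C5. No bond inside the pyridine ring changes.

As drawn, this reaction is an electrocyclic ring opening of a cyclobutenone to a vinylketene; a card of that class is counted over 45 such reactions that we have computed ourselves, each with a path that joins its two ends; all of them are computed here along the path that forms the new stereogenic double bond in the (Z) form, start from a cyclobutenone with a group at position 4, and have an aryl or hetaryl group as their varied group. A barrier counts from the minimum at the reactant end of the path; all energies are electronic, at ωB97M-V/def2-TZVP//B3LYP-D3(BJ)/def2-SVP in the gas phase. The card's barriers have a median of 26.0 kcal/mol; eight of ten lie between 21.7 kcal/mol and 32.7 kcal/mol. The card's test on itself: each member is left out in turn and given the median of the others; the mean absolute error is 3.2 kcal/mol, and 42% of the estimates lie within two kcal/mol. This reaction's own estimate, made without it, is 25.9 kcal/mol. Computed for this reaction itself, the barrier is 32.8 kcal/mol. This barrier lies at the upper edge of the span in which eight of ten of the card's barriers lie. The estimate missed by 6.9 kcal/mol, too low; that is larger than the card's mean error of 3.2 kcal/mol. At the saddle point, for C8-C2 the card's middle eight tenths run from 2.09 Å to 2.17 Å, the card's estimate is 2.13 Å, the calculated length 2.15 Å. Judged by how far the bond changes have come, the transition state is late.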